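How high is the barrier of the step `N#CC[C:9]#[N+:6][S-:7].C[C:1](C)=[CH:4]C=O>>C[C:1]1(C)[C:9](CC#N)=[N:6][S:7][C@H:4]1C=O`, and how does that height depend on what is counted?

C9 carries the cyanomethyl group and is bonded to N6, which is bonded to S7. C1 carries two methyl groups, and C4 carries the formyl group and one hydrogen. Two bonds form, C9-C1 and S7-C4, while C1-C4 drops to a single bond. C9-N6, triple on the left, is double on the right. The product holds a five-membered ring. The saddle point discussed here has the formyl group s-cis to the reacting C1-C4 double bond.

As drawn, from left to right, this step is a 1,3-dipolar cycloaddition of a nitrile sulfide to an alkene.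

The forecaster reasoned that the dipole should be reactive, with a small frontier-orbital gap to the conjugated aldehyde. It expected the bond forming at the dimethyl carbon C1 to push the barrier up again. The forecaster reasoned that two pi bonds would be traded for a carbon-carbon and a carbon-sulfur sigma bond. It expected the loss of a high-energy dipole to make the step strongly downhill. It thought the ring bonds to sulfur would be only moderately strong and the quaternary centre would cost some energy.

Now to the energies: unless something else is named, an energy here is an electronic energy at ωB97M-V/def2-TZVP on geometries from B3LYP-D3(BJ)/def2-SVP in the gas phase, and a barrier is counted from the separated molecules. The calculation finds a barrier in electronic energy above the separated molecules at ωB97M-V/def2-TZVP//B3LYP-D3(BJ)/def2-SVP in the gas phase that comes to 7.7 kcal/mol. On the height of this climb, the blind forecast of 14.0 kcal/mol for the barrier in electronic energy above the separated molecules at ωB97M-V/def2-TZVP//B3LYP-D3(BJ)/def2-SVP in the gas phase was 6.3 kcal/mol too high.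

Zero-point energy is the next term to enter, which yields a barrier in electronic energy with zero-point energy above the separated molecules at ωB97M-V/def2-TZVP//B3LYP-D3(BJ)/def2-SVP in the gas phase that comes to 9.0 kcal/mol. The enthalpy comes next, with a barrier in enthalpy above the separated molecules at ωB97M-V/def2-TZVP//B3LYP-D3(BJ)/def2-SVP in the gas phase that comes to 8.3 kcal/mol.

The free energy of activation is the free energy of the saddle point minus that of the separated reactants, at a given temperature and standard state.

The harmonic treatment leads to a barrier in free energy (harmonic, 1 atm) above the separated molecules at ωB97M-V/def2-TZVP//B3LYP-D3(BJ)/def2-SVP in the gas phase that comes to 22.7 kcal/mol. The low-mode treatment leads to a barrier in free energy (low modes after Grimme, 1 atm) above the separated molecules at ωB97M-V/def2-TZVP//B3LYP-D3(BJ)/def2-SVP in the gas phase that comes to 23.2 kcal/mol. A change of standard state brings a barrier in free energy (harmonic, 1 M) above the separated molecules at ωB97M-V/def2-TZVP//B3LYP-D3(BJ)/def2-SVP in the gas phase that comes to 20.8 kcal/mol. With both changes the result is a barrier in free energy (low modes after Grimme, 1 M) above the separated molecules at ωB97M-V/def2-TZVP//B3LYP-D3(BJ)/def2-SVP in the gas phase that comes to 21.3 kcal/mol.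

Now the level of theory. On the geometries optimised at B3LYP-D3(BJ)/def2-SVP, the saddle point's and those of the minima on both sides, the barrier in electronic energy above the separated molecules in the gas phase comes to 2.6 kcal/mol at B3LYP-D3(BJ)/def2-SVP, 7.0 kcal/mol at M06-2X/6-311+G(d,p), 7.2 kcal/mol at ωB97X-D/def2-SVP, 9.6 kcal/mol at ωB97X-D/def2-TZVP and 7.7 kcal/mol at ωB97M-V/def2-TZVP. Set against the level of the geometries, going from B3LYP-D3(BJ)/def2-SVP to M06-2X/6-311+G(d,p)//B3LYP-D3(BJ)/def2-SVP, in electronic energy in the gas phase, raises the barrier, counted from the separated molecules, by 4.4 kcal/mol. In the same comparison, going from B3LYP-D3(BJ)/def2-SVP to ωB97X-D/def2-SVP//B3LYP-D3(BJ)/def2-SVP, in electronic energy in the gas phase, raises the barrier, counted from the separated molecules, by 4.6 kcal/mol. Likewise, going from B3LYP-D3(BJ)/def2-SVP to ωB97X-D/def2-TZVP//B3LYP-D3(BJ)/def2-SVP, in electronic energy in the gas phase, raises the barrier, counted from the separated molecules, by 7.1 kcal/mol.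

The solvent models stand last in the series. Going from the gas phase to a conductor-like polarizable continuum model of toluene at B3LYP-D3(BJ)/def2-SVP, in electronic energy, raises the barrier, counted from the separated molecules, by 2.1 kcal/mol, and going from the gas phase to the SMD (solvation model based on density) continuum model of toluene at B3LYP-D3(BJ)/def2-SVP, in electronic energy, raises the barrier, counted from the separated molecules, by 3.5 kcal/mol. Going from the gas phase to a conductor-like polarizable continuum model of acetonitrile at B3LYP-D3(BJ)/def2-SVP, in electronic energy, raises the barrier, counted from the separated molecules, by 4.2 kcal/mol, and going from the gas phase to the SMD (solvation model based on density) continuum model of acetonitrile at B3LYP-D3(BJ)/def2-SVP, in electronic energy, raises the barrier, counted from the separated molecules, by 4.9 kcal/mol.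

Where does the step lead? The path ends with a -31.5 kcal/mol reaction energy in electronic energy between the minima at the two ends of the path at B3LYP-D3(BJ)/def2-SVP in the gas phase. The same minima show a -43.6 kcal/mol reaction energy in electronic energy between the minima at the two ends of the path at ωB97M-V/def2-TZVP//B3LYP-D3(BJ)/def2-SVP in the gas phase. The separated molecules show a -54.2 kcal/mol reaction energy in electronic energy between the separate, relaxed molecules of the two sides at ωB97M-V/def2-TZVP//B3LYP-D3(BJ)/def2-SVP in the gas phase. The blind forecast of -38.0 kcal/mol for the reaction energy in electronic energy between the separate, relaxed molecules of the two sides at ωB97M-V/def2-TZVP//B3LYP-D3(BJ)/def2-SVP in the gas phase was 16.2 kcal/mol too high.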